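In `C[N:1]([SiH3:3])[C:4](c1cccc([N+](=O)[O-])c1)=[O:7]>>C/[N:1]=[C:4](\c1cccc([N+](=O)[O-])c1)[O:7][SiH3:3]`, how high is the barrier, and what does the transition state look like?

The forecaster thought that the silicon would stay bonded to the molecule throughout and would simply slide across N1, C4 and O7. As drawn, from left to right, this step is a 1,3-shift of a silyl group from nitrogen to oxygen.

Let us read the drawing slowly before going on with that reasoning. On the left, N1 carries a methyl group, Si3 and the carbonyl carbon C4. C4 carries O7 and a benzene ring with a nitro group in the meta position. On the right, Si3 sits on O7 and N1 is joined to C4 by a double bond. So Si3-N1 breaks and Si3-O7 forms, while C4-O7 drops to a single bond and N1-C4 rises to a double bond. The aryl ring and the methyl group keep their places.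

Now back to the forecaster, who had only these structures to work with. It pictured silicon moving toward a five-coordinate arrangement, with N1 departing and O7 arriving on roughly opposite sides, though that placement is mistaken: both are bonded to C4, so they must sit next to each other on silicon. The forecaster reasoned that silicon, being large, would tolerate this expanded coordination. It expected the cost of the climb to come mainly from closing N1, C4, O7 and Si3 into a tight ring and from partly disrupting the amide. The forecaster argued that the small silyl group with its three hydrogens should readily become hypervalent and should help to contain that cost.

The nitro group was thought to act in two ways. It should slightly weaken O7 as a donor toward silicon, and it should also stabilise negative charge on the nitrogen-carbon-oxygen fragment. The forecaster concluded that these two effects would largely cancel, and that the barrier could be stated as one definite figure.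

The forecaster then turned to the geometry. It mistakenly judged that the silicon-nitrogen and silicon-oxygen bonds would be alike in strength and length, whereas silicon-oxygen bonds are as a rule markedly stronger and a little shorter. It expected the two ends of the path to lie close in energy. The transition state should therefore be nearly symmetric, with both partial bonds stretched to roughly equal lengths. Si3-N1 was expected to be a little longer than Si3-O7. That symmetry should place the transition state centrally along the path.

Now let us see what the calculation does with each of these points, beginning with the energy. The level is ωB97M-V/def2-TZVP//B3LYP-D3(BJ)/def2-SVP in the gas phase and the energies are given in electronic energy, unless something else is named; a barrier is counted from the minimum at the reactant end of the path. Several functionals can be compared on the same geometries. The barrier in electronic energy above the minimum at the reactant end of the path in the gas phase, always with the saddle point and the minima on both sides as optimised at B3LYP-D3(BJ)/def2-SVP, comes to 12.4 kcal/mol at B3LYP-D3(BJ)/def2-SVP, 11.9 kcal/mol at B3LYP-D3(BJ)/def2-TZVP, 11.6 kcal/mol at M06-2X/def2-TZVP, 14.1 kcal/mol at ωB97X-D/6-311+G(d,p) and 10.7 kcal/mol at ωB97M-V/def2-TZVP. The blind forecast of 24.0 kcal/mol for the barrier in electronic energy above the minimum at the reactant end of the path at ωB97M-V/def2-TZVP//B3LYP-D3(BJ)/def2-SVP in the gas phase came out 13.3 kcal/mol too high.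

Next comes the energy gap between the two ends, where the calculation places a reaction energy in electronic energy between the minima at the two ends of the path at ωB97M-V/def2-TZVP//B3LYP-D3(BJ)/def2-SVP in the gas phase that comes to 3.1 kcal/mol. Surroundings are the next thing to try. Going from the gas phase to the SMD (solvation model based on density) continuum model of acetonitrile at B3LYP-D3(BJ)/def2-SVP, in electronic energy, moves the barrier, counted from the reactant at its lowest located minimum, by 0.1 kcal/mol, which counts as about the same. Going from the gas phase to the SMD (solvation model based on density) continuum model of toluene at B3LYP-D3(BJ)/def2-SVP, in electronic energy, moves the barrier, counted from the reactant at its lowest located minimum, by 0.0 kcal/mol, which counts as about the same.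

Now for the shape of the journey. The path has a single stage. The optimised reactant has Si3-N1 at 1.80 Å at the reactant end of the path. The saddle point has Si3-N1 at 2.02 Å at the transition state. The forecast of 2.06 Å for Si3-N1 came out 0.04 Å too long, which counts as a hit. On the oxygen side, the same structure has Si3-O7 at 1.92 Å. The forecast of 2.02 Å for Si3-O7 came out 0.10 Å too long, which counts as a hit. The product then has Si3-O7 at 1.72 Å at the product end of the path.

Lengths tell only part of the story, so let us look at the bonding as well. By bond order is meant the Wiberg bond order in the IAO basis, by charge the IAO charge, at B3LYP-D3(BJ)/def2-SVP. Around silicon, the saddle point has Si3-O7 with a bond order of 0.46 at the transition state and Si3-N1 with a bond order of 0.46. Within the carbon-centred unit there stand N1-C4 with a bond order of 1.53 and C4-O7 with a bond order of 1.26.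

Your last question was about where this structure stands on the path. Si3-O7 has made 60% of its change in bond order. Si3-N1 has made 46% of its change in bond order. On average the two forming and breaking bonds stand at 53% of their change in bond order. The calculation also gives a synchronicity of 0.87 at the transition state. The blind forecast that the transition state would be central holds: this is a central transition state.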